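What can be read off the drawings before any energy is asked for? The diene `[CH2:7]=[CH:1][C:6](=[CH2:5])F` carries a fluorine on C6, an inner carbon, and ends in the two methylene carbons C5 and C7. The partner `O=C1C=CC(=O)[C:9](Br)=[CH:3]1` is a six-membered ring with two carbonyl groups; its reacting double bond joins C3, which bears a hydrogen, to C9, which bears the bromine, and each of these carbons sits next to a carbonyl carbon. C7-C9 forms and C5-C3 forms. C1-C6 rises to a double bond, while C1-C7, C5-C6 and C3-C9 drop to single bonds. The result is `O=C1C=CC(=O)[C@:9]2(Br)[CH2:7][CH:1]=[C:6](F)[CH2:5][C@H:3]12`, and the sceptic notes that C9 ends up with four non-hydrogen neighbours.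

How high should the climb be? The forecaster reasoned that the two carbonyl groups make the quinone double bond very reactive toward a diene. It reasoned that the bromine on C9 would add a penalty, and that bond making at a carbon with four substituents should push the barrier up. For the reaction energy the forecaster expected a clear release from turning two pi bonds into two sigma bonds. It thought that the bromine at the new quaternary carbon and the lost conjugation of the quinone would trim that release.

A number needs its convention: what follows is electronic energy at ωB97M-V/def2-TZVP on geometries from B3LYP-D3(BJ)/def2-SVP in the gas phase wherever nothing else is named, with each barrier counted from the separated molecules. For the endo saddle point, with its ring of six reacting atoms, the calculation gives a barrier in electronic energy above the separated molecules at ωB97M-V/def2-TZVP//B3LYP-D3(BJ)/def2-SVP in the gas phase that comes to 15.4 kcal/mol. On that height, the blind forecast of 16.0 kcal/mol for the barrier in electronic energy above the separated molecules at ωB97M-V/def2-TZVP//B3LYP-D3(BJ)/def2-SVP in the gas phase came out 0.6 kcal/mol too high, which counts as a hit. What lies at the far end of the path? The product side shows a reaction energy in electronic energy between the separate, relaxed molecules of the two sides at ωB97M-V/def2-TZVP//B3LYP-D3(BJ)/def2-SVP in the gas phase that comes to -45.8 kcal/mol. The blind forecast of -28.0 kcal/mol for the reaction energy in electronic energy between the separate, relaxed molecules of the two sides at ωB97M-V/def2-TZVP//B3LYP-D3(BJ)/def2-SVP in the gas phase came out 17.8 kcal/mol too high.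

From where else can the same saddle point be counted? The two partners form a complex, and from there one finds a barrier in electronic energy above the complex of the two partners at ωB97M-V/def2-TZVP//B3LYP-D3(BJ)/def2-SVP in the gas phase that comes to 19.2 kcal/mol. At the geometry's own level, counted from the complex of the two partners the barrier in electronic energy at B3LYP-D3(BJ)/def2-SVP in the gas phase is 6.0 kcal/mol higher than counted from the separated molecules. The depth of the complex is no sharp number here: in a double-zeta basis close partners borrow each other's basis functions, and that lowers both the complex and the transition state by a few kcal/mol against the separated molecules.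

What do other levels make of the same geometries? Side by side, on the geometries optimised at B3LYP-D3(BJ)/def2-SVP, the saddle point's and those of the minima on both sides, the barrier in electronic energy above the separated molecules in the gas phase comes to 8.8 kcal/mol at B3LYP-D3(BJ)/def2-SVP, 8.1 kcal/mol at B3LYP-D3(BJ)/6-31G(d), 6.3 kcal/mol at PBE0-D3(BJ)/def2-SVP, 16.7 kcal/mol at ωB97X-D/def2-TZVP and 15.4 kcal/mol at ωB97M-V/def2-TZVP. Against the geometry's own level, going from B3LYP-D3(BJ)/def2-SVP to B3LYP-D3(BJ)/6-31G(d)//B3LYP-D3(BJ)/def2-SVP, in electronic energy in the gas phase, moves the barrier, counted from the separated molecules, by 0.6 kcal/mol, which counts as about the same. Next, going from B3LYP-D3(BJ)/def2-SVP to PBE0-D3(BJ)/def2-SVP//B3LYP-D3(BJ)/def2-SVP, in electronic energy in the gas phase, lowers the barrier, counted from the separated molecules, by 2.5 kcal/mol. Finally, going from B3LYP-D3(BJ)/def2-SVP to ωB97X-D/def2-TZVP//B3LYP-D3(BJ)/def2-SVP, in electronic energy in the gas phase, raises the barrier, counted from the separated molecules, by 8.0 kcal/mol.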